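`O[C@@H]1[C@@H](O)CN(C1)C(=O)/[CH:1]=[CH:3]/c1cscc1.C1[CH:6]=[CH:4][CH:5]=[CH:7]1.FC(F)(F)c1cc(cc(c1)NC(=S)NC1CCCCC1)C(F)(F)F`

Note to self: the bonds to make are C3-C6 and C1-C7, in this reaction: `O[C@@H]1[C@@H](O)CN(C1)C(=O)/[CH:1]=[CH:3]/c1cscc1.C1[CH:6]=[CH:4][CH:5]=[CH:7]1.FC(F)(F)c1cc(cc(c1)NC(=S)NC1CCCCC1)C(F)(F)F>>[C@H:1]1([C@H:7]2C[C@H:6]([CH:4]=[CH:5]2)[C@H:3]1c1ccsc1)C(=O)N1C[C@@H]([C@@H](O)C1)O.S=C(NC1CCCCC1)Nc1cc(C(F)(F)F)cc(C(F)(F)F)c1`. No bond breaks outright. C1-C3, C6-C4 and C5-C7 each drop to a single bond, and C4-C5 rises to a double bond.

The reaction is a Diels-Alder reaction of an unsaturated carbonyl compound with a thiourea beside it.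

What sits on the reacting atoms? C1 carries the amide carbonyl, whose nitrogen belongs to a five-membered ring with two hydroxyl groups. C3 carries the thiophene ring. C6 and C7 are the two carbons of the cyclopentadiene joined to its methylene, and in the product that methylene bridges them. So the carbon with the carbonyl binds C7 and the carbon with the thiophene binds C6. The aryl cyclohexyl thiourea, with its two trifluoromethyl groups, appears unchanged on both sides of the arrow, and none of its atoms bears a label.

Open questions for later me. Are the two new bonds equally long at the saddle point? How much double-bond character do the carbon-carbon bonds of the substrate and the cyclopentadiene show there? What is the barrier, and where does the step finish? The neural network potential OrbMol v2 supplied energies and coordinates. The potential imitates ωB97M-V/def2-TZVPD. Energies and geometries both include a correction from a small network taught on like steps at the potential's target DFT level.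

Lengths come in here: C1-C7 in the transition state, 2.28 Å, is longer than C3-C6, 2.13 Å.

The Wiberg bond orders are those of GFN2-xTB. The two new bonds at the saddle point carry C3-C6 with a bond order of 0.35 at the transition state and C1-C7 with a bond order of 0.28. In the substrate's alkene unit the computation finds C1-C3 with a bond order of 1.42. Within the cyclopentadiene unit the same structure has C6-C4 with a bond order of 1.45, C4-C5 with a bond order of 1.40 and C5-C7 with a bond order of 1.48.

For scale, the optimised product has C3-C6 at 1.57 Å at the end of the path and C1-C7 at 1.57 Å in the path's last minimum.

Now the energies. Convention for these notes: the measure is gas-phase electronic energy, from the path's first minimum; at the reactant end the molecules lie together as one complex. This step has an activation barrier of 19.4 kcal/mol. As a whole it comes out with an energy of reaction of -17.9 kcal/mol from the first minimum to the last, the products staying together as one complex. Just one starting conformer and arrangement of the partners was followed. Not drawn is a hydrogen bond at all three points, from a hydrogen on nitrogen of the aryl cyclohexyl thiourea to a carbonyl oxygen. The carbonyl group on the alkene lies under the diene (endo), and the other approach is not told here.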